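In `C[C:9]#[N+:3][S-:6].FC(F)(F)[N:1]=[CH2:8]>>C[C:9]1=[N:3][S:6][N:1](C(F)(F)F)[CH2:8]1`, which bonds have to be made and broken, between which labelled atoms, and what stands at those atoms?

The step drawn here, read from left to right, is a 1,3-dipolar cycloaddition of a nitrile sulfide to an imine. This way round is one of two ways in which these two partners could add; calculation alone does not settle which way such partners take in an experiment.

The bonds to make are C9-C8, joining the nitrile carbon to the methylene carbon of the imine, and S6-N1, joining the terminal sulfur to the imine nitrogen. No bond has to break outright. C9-N3, a triple bond on the left, stands as a double bond on the right, and C8-N1 drops to a single bond.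

The nitrile sulfide `C[C:9]#[N+:3][S-:6]` is an open chain of C9, N3 and S6, with a methyl group on C9, a formal positive charge on N3 and a formal negative charge on S6. The imine `[CH2:8]=[N:1]C(F)(F)F` has a methylene end at C8, and its nitrogen N1 bears a trifluoromethyl group.

The product `C[C:9]1=[N:3][S:6][N:1](C(F)(F)F)[CH2:8]1` is a five-membered ring of one sulfur, two nitrogen and two carbon atoms, and it is drawn with no formal charges. In this ring, C9 bears the methyl group and C8 two hydrogens. N1 has three single bonds, to S6, to C8 and to the trifluoromethyl carbon, while N3 and S6 bear no substituent.

The comparison is of electronic energies in the gas phase; the two levels differ in how the energy is computed, not in the structures: the geometries are those of B3LYP-D3(BJ)/def2-SVP; each reaction energy is taken between the separate, relaxed molecules of the two sides. This step's reaction energy reads -34.9 kcal/mol at M06-2X/def2-TZVP and -39.9 kcal/mol at ωB97M-V/def2-TZVP: the reaction energy shifts by -5.0 kcal/mol. For this class (71 counted steps), the median shift is -4.5 kcal/mol, with eight of ten between -5.2 kcal/mol and -3.7 kcal/mol; this step is not among those counted; it lies inside that span. For a further step of this class, take 4.5 kcal/mol off the value at M06-2X/def2-TZVP, and the result estimates that step's reaction energy at ωB97M-V/def2-TZVP, with a margin of 0.8 kcal/mol (how far that span reaches from its median); such a margin covers the move from one level to the other and says nothing of the error left at the second. On this step: -34.9 kcal/mol less 4.5 kcal/mol gives -39.4 kcal/mol; the value computed at ωB97M-V/def2-TZVP is -39.9 kcal/mol; the two values lie 0.5 kcal/mol apart, inside the margin; the rule aside, 5.0 kcal/mol separates the value at M06-2X/def2-TZVP from the value at ωB97M-V/def2-TZVP.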